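In `O=C[C:7]([CH:8]=[CH2:5])=[CH2:6].Fc1ccc(C[CH:9]=[O:4])cc1>>O=C[C:7]1=[CH:8][CH2:5][O:4][C@H:9](Cc2ccc(F)cc2)[CH2:6]1`, a formyl group sits on C7, the diene carbon bonded to the methylene end C6 and to C8, while C5 is the methylene end of the vinyl arm. The aldehyde carbon C9 carries a fluorobenzyl group, attached through its methylene, and its oxygen is O4. As drawn, from left to right, this step is a hetero-Diels-Alder reaction of a diene with a heterodienophile. Two bonds form, C6-C9 and C5-O4, and a six-membered ring closes. C7-C8 rises to a double bond, while C6-C7, C8-C5 and C9-O4 each drop to a single bond.

The forecaster reasoned that the new double bond would stay conjugated with the formyl group and help the product. It expected a smaller driving force than with an all-carbon partner, since a carbon-oxygen double bond should be a strong bond to give up. The forecaster judged the pairing to be electronically mismatched. The formyl group should draw electron density from the diene, and the aldehyde should be electron poor at carbon and only weakly nucleophilic at oxygen. The fluorobenzyl group was thought to offer no real donation. With no acid to activate the carbonyl, the approach should be reluctant.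

Energies are given in electronic energy at ωB97M-V/def2-TZVP//B3LYP-D3(BJ)/def2-SVP in the gas phase and a barrier is counted from the separated molecules, unless something else is named. The calculation finds a barrier that comes to 22.2 kcal/mol in electronic energy above the separated molecules at ωB97M-V/def2-TZVP//B3LYP-D3(BJ)/def2-SVP in the gas phase. The blind forecast of 29.0 kcal/mol for the barrier in electronic energy above the separated molecules at ωB97M-V/def2-TZVP//B3LYP-D3(BJ)/def2-SVP in the gas phase came out 6.8 kcal/mol too high.

Zero-point energy is the vibrational energy that a molecule retains even at absolute zero. With that term included, the step has a barrier that comes to 24.3 kcal/mol in electronic energy with zero-point energy above the separated molecules at ωB97M-V/def2-TZVP//B3LYP-D3(BJ)/def2-SVP in the gas phase. Next comes a barrier that comes to 23.2 kcal/mol in enthalpy above the separated molecules at ωB97M-V/def2-TZVP//B3LYP-D3(BJ)/def2-SVP in the gas phase. The step then shows a barrier that comes to 39.0 kcal/mol in free energy (harmonic, 1 atm) above the separated molecules at ωB97M-V/def2-TZVP//B3LYP-D3(BJ)/def2-SVP in the gas phase. Changing the treatment of the low modes leads to a barrier that comes to 39.2 kcal/mol in free energy (low modes after Grimme, 1 atm) above the separated molecules at ωB97M-V/def2-TZVP//B3LYP-D3(BJ)/def2-SVP in the gas phase. A change of standard state gives a barrier that comes to 37.1 kcal/mol in free energy (harmonic, 1 M) above the separated molecules at ωB97M-V/def2-TZVP//B3LYP-D3(BJ)/def2-SVP in the gas phase. The same change, applied to the Grimme treatment, gives a barrier that comes to 37.3 kcal/mol in free energy (low modes after Grimme, 1 M) above the separated molecules at ωB97M-V/def2-TZVP//B3LYP-D3(BJ)/def2-SVP in the gas phase.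

All of these counts start from the separated molecules. The other starting point is the complex of the two partners, the minimum at the reactant end of the path. From this zero the step has a barrier that comes to 27.0 kcal/mol in electronic energy above the complex of the two partners at ωB97M-V/def2-TZVP//B3LYP-D3(BJ)/def2-SVP in the gas phase. In free energy, the same zero yields a barrier that comes to 30.5 kcal/mol in free energy (low modes after Grimme, 1 atm) above the complex of the two partners at ωB97M-V/def2-TZVP//B3LYP-D3(BJ)/def2-SVP in the gas phase.

Now the end of the path. The step ends with a reaction energy of -25.3 kcal/mol in electronic energy between the minima at the two ends of the path at ωB97M-V/def2-TZVP//B3LYP-D3(BJ)/def2-SVP in the gas phase. The same two minima show a reaction energy of -24.3 kcal/mol in electronic energy between the minima at the two ends of the path at B3LYP-D3(BJ)/def2-SVP in the gas phase. The two sides show a reaction energy of -32.7 kcal/mol in electronic energy between the separate, relaxed molecules of the two sides at ωB97M-V/def2-TZVP//B3LYP-D3(BJ)/def2-SVP in the gas phase. The blind forecast of -18.0 kcal/mol for the reaction energy in electronic energy between the separate, relaxed molecules of the two sides at ωB97M-V/def2-TZVP//B3LYP-D3(BJ)/def2-SVP in the gas phase came out 14.7 kcal/mol too high.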